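The bonds to be made and broken can be read from the labels of the reaction as drawn: `CC(C)[C:3](=[CH2:6])[CH-:8][N+:1]#[C:2]C>>CC(C)[C:3]1=[CH:8][N:1]=[C:2](C)[CH2:6]1`. The step drawn here, read from left to right, is a 1,5-electrocyclisation of a C-vinyl nitrile ylide. C2-C6 is the one bond to be made, and none of the bonds drawn has to be broken. The reactant is a single open-chain molecule, and its reacting atoms run in a line from C6 through C3, C8 and N1 to C2. C6 is a methylene end, joined to C3 by a double bond. C3 carries an isopropyl group and is joined to C8 by a single bond. C8 carries one hydrogen and a formal negative charge, and it is bonded to N1. N1 carries a formal positive charge and is joined to C2 by a triple bond. C2 carries a methyl group and stands at the other end of the line, so closing the chain means joining C2 to the methylene carbon C6. With C2-C6 in place, C3-C6 drops to a single bond and C8-C3 rises to a double bond. C2-N1, drawn triple in the reactant, is drawn double in the product. The product is a neutral five-membered ring of four carbons and one nitrogen. In that ring C2 bears the methyl group, C6 is a methylene between C2 and C3, C3 bears the isopropyl group, and C8 bears its one hydrogen. Electronic energies in the gas phase, barriers from the reactant at its lowest located minimum; both levels on geometries from B3LYP-D3(BJ)/def2-SVP. At M06-2X/def2-TZVP this step's barrier is 14.4 kcal/mol, at ωB97M-V/def2-TZVP 11.3 kcal/mol: a move by -3.1 kcal/mol. Among the 65 steps of its class computed alike the median move is -2.8 kcal/mol; between -3.2 kcal/mol and -2.6 kcal/mol lie eight of ten: this step lies inside that span. Add the class's median to a barrier at M06-2X/def2-TZVP: in eight of ten or more of these steps the sum lay within 0.4 kcal/mol of the barrier at ωB97M-V/def2-TZVP; on a next step of the class allow for as much. This step's own sum, 11.6 kcal/mol, misses its barrier at ωB97M-V/def2-TZVP by 0.3 kcal/mol: within the allowance; with nothing added the two barriers lie 3.1 kcal/mol apart; this step is one of the 65 steps counted.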